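Question: how high is the barrier of this step, and what is to be allowed for on a next step of its class? As drawn in `C[C:1]#[N+:5][N-:10]/[C:6](C)=[C:2](/Cl)[CH3:7]>>C/[CH:1]=[N:5]/[N:10]=[C:6](/C)[C:2](Cl)=[CH2:7]`, C1 carries a methyl group and a triple bond to N5, while C7 is a methyl group on C2, which also carries chlorine. As drawn, from left to right, this step is a [1,6] shift of hydrogen from a methyl group, cis to the dipole on the far carbon of the vinyl group, to the nitrile carbon of an N-vinyl nitrile imine, giving an azine. This shift is one of two rival steps of this nitrile imine, and this calculation does not show it to beat the other, ring closure to a 4H-pyrazole. N5 bears the positive formal charge and N10 the negative one; N10 is bonded to C6, which bears a methyl group and a double bond to C2. H7-C7 breaks and H7-C1 forms. C7-C2 rises to a double bond, C2-C6 drops to a single bond, C6-N10 rises to a double bond, and N5-C1 drops to a double bond. In the product, `[CH2:7]=[C:2](Cl)/[C:6](C)=[N:10]\[N:5]=[CH:1]\C`, C1 bears the former H7 and C7 is a methylene end, and neither nitrogen has a formal charge. Electronic energies in the gas phase, barriers from the reactant at its lowest located minimum; both levels on geometries from B3LYP-D3(BJ)/def2-SVP. From B3LYP-D3(BJ)/def2-SVP to B3LYP-D3(BJ)/def2-TZVP this step's barrier goes from 23.7 kcal/mol to 23.9 kcal/mol: by +0.2 kcal/mol. Eight of ten of the 99 steps of its class computed alike show a move between +0.3 kcal/mol and +1.0 kcal/mol, with a median of +0.5 kcal/mol: this step lies under the lower end of that span. The class's median move, +0.5 kcal/mol, is slight, and the allowance is what counts; for a next step of this class computed alike, add the class's median to its barrier at B3LYP-D3(BJ)/def2-SVP and allow 0.5 kcal/mol either way for the barrier at B3LYP-D3(BJ)/def2-TZVP: among the steps counted the allowance covered eight of ten or more. With no median added, this step's two barriers, 23.7 kcal/mol and 23.9 kcal/mol, are 0.2 kcal/mol apart; the sum with the median is 24.2 kcal/mol, 0.3 kcal/mol the distance left: within the allowance; for this one step adding the median widens the miss; that allowance is the span's longer side from the median: a step can lie beyond the end nearer the median and within the allowance. This step does not belong to the 99 steps counted.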